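In the reaction `COC(=O)[C:5]1=[C:3](c2ccc(Cl)cc2)[C@H:7]2O[C@@H:8]1[CH:4]=[CH:9]2>>COC(=O)[C:5]#[C:3]c1ccc(Cl)cc1.o1[cH:7][cH:9][cH:4][cH:8]1`, the groups next to the reacting bonds sit on one double bond of the reactant: C5 bears a methyl ester group, C3 bears a para-chlorophenyl group, and C5 and C3 are joined by that double bond. As drawn, from left to right, this step is a retro-Diels-Alder loss of an alkyne from a 7-oxanorbornadiene to a furan. The reactant `COC(=O)[C:5]1=[C:3](c2ccc(Cl)cc2)[C@@H:7]2[CH:9]=[CH:4][C@H:8]1O2` is a bicycle: a six-membered carbon ring, made up of C3, C5, C8, C4, C9 and C7, is spanned by one oxygen atom that bridges C7 and C8. This bridge divides the skeleton into two five-membered rings that share the oxygen, C7 and C8. One of these rings holds C5 and C3 with their two groups. The other holds the double bond C9-C4, and each of its carbons bears one hydrogen and no substituent. The bridgehead carbons C7 and C8 each carry one hydrogen as well, and they are the two stereocentres of the reactant. C7 is bonded to C3, the carbon with the aryl group, and C8 is bonded to C5, the carbon with the ester group. In the step, C7-C3 breaks and C8-C5 breaks, which releases C5 and C3 from the bicycle as one two-carbon unit. C5-C3 becomes a triple bond. C7-C9 rises to a double bond, C4-C8 rises to a double bond, and C9-C4 drops to a single bond. The two carbon-oxygen bonds of the bridge stay in place. What is new in the alkyne `COC(=O)C#Cc1ccc(Cl)cc1` is its carbon-carbon triple bond, with the ester group and the para-chlorophenyl group at its two ends. What is new in the furan `c1ccoc1` is the aromaticity of its five-membered ring of four carbons and the former bridging oxygen, with no stereocentre left. Barriers from the reactant at its lowest located minimum, in electronic energy, in the gas phase, on geometries optimised at B3LYP-D3(BJ)/def2-SVP. This step's barrier is 37.5 kcal/mol at M06-2X/def2-TZVP and 41.3 kcal/mol at ωB97M-V/def2-TZVP: it moves by +3.8 kcal/mol. The class's own record, 193 steps computed alike: a median move of +3.8 kcal/mol, eight of ten from +3.3 kcal/mol to +4.4 kcal/mol: this step lies inside that span. What to allow for on a next step of this class computed alike: 0.6 kcal/mol around the barrier at M06-2X/def2-TZVP with the class's median added, as in eight of ten or more of these steps. On this step itself 37.5 kcal/mol with the median added gives 41.3 kcal/mol, 0.0 kcal/mol from the 41.3 kcal/mol at ωB97M-V/def2-TZVP: within that allowance; without the median added the miss is 3.8 kcal/mol; this step is itself among the 193 steps counted.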